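I start with the drawing: `CC/[CH:2]=[CH:9]/[CH:5]=[CH2:8].c1cc(C[CH:7]=[O:4])co1>>CC[C@H:2]1[CH:9]=[CH:5][CH2:8][O:4][C@@H:7]1Cc1ccoc1`. C2 carries an ethyl group and sits next to C9. C8 is a bare methylene end, and C5 joins it to C9. On the other partner, C7 is the aldehyde carbon. It holds O4 by a double bond, and a methylene link ties it to the furan ring.

Now the bonds. Two bonds form: C2-C7 and C8-O4. C9-C5 rises to a double bond. C2-C9 drops to a single bond. C5-C8 drops to a single bond. C7-O4 drops to a single bond. The product has a ring of six atoms: C2, C9, C5, C8, O4 and C7.

As drawn, from left to right, this step is a hetero-Diels-Alder reaction of a diene with a heterodienophile.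

I fix the structures next. The saddle point and the minima on both sides were optimised at B3LYP-D3(BJ)/def2-SVP in gas phase. Every other level is a single point on those structures. At the saddle point the reacting atoms form a ring of six atoms, and the transition state is exo.

Two questions are open. How high is the saddle point? How far does the number differ from level to level?

What follows is electronic energy at B3LYP-D3(BJ)/def2-SVP in the gas phase, with each barrier counted from the separated molecules, wherever nothing else is named. The climb comes out as a 20.7 kcal/mol barrier in electronic energy above the separated molecules at B3LYP-D3(BJ)/def2-SVP in the gas phase. For the whole step I write down a -24.5 kcal/mol reaction energy in electronic energy between the separate, relaxed molecules of the two sides at B3LYP-D3(BJ)/def2-SVP in the gas phase.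

I turn to the next level. Here I get a 31.7 kcal/mol barrier in electronic energy above the separated molecules at B3LYP/def2-SVP//B3LYP-D3(BJ)/def2-SVP in the gas phase. The whole step comes to a -15.7 kcal/mol reaction energy in electronic energy between the separate, relaxed molecules of the two sides at B3LYP/def2-SVP//B3LYP-D3(BJ)/def2-SVP in the gas phase. I note the shift: going from B3LYP-D3(BJ)/def2-SVP to B3LYP/def2-SVP//B3LYP-D3(BJ)/def2-SVP, in electronic energy in the gas phase, raises the barrier, counted from the separated molecules, by 11.0 kcal/mol.

On to another level. The calculation finds a 24.0 kcal/mol barrier in electronic energy above the separated molecules at ωB97X-D/def2-SVP//B3LYP-D3(BJ)/def2-SVP in the gas phase. The two ends of the step stand at a -30.6 kcal/mol reaction energy in electronic energy between the separate, relaxed molecules of the two sides at ωB97X-D/def2-SVP//B3LYP-D3(BJ)/def2-SVP in the gas phase. I note this shift too: going from B3LYP-D3(BJ)/def2-SVP to ωB97X-D/def2-SVP//B3LYP-D3(BJ)/def2-SVP, in electronic energy in the gas phase, raises the barrier, counted from the separated molecules, by 3.3 kcal/mol.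

Now the two levels with other basis sets. The first of them has a 21.7 kcal/mol barrier in electronic energy above the separated molecules at PBE0-D3(BJ)/def2-TZVP//B3LYP-D3(BJ)/def2-SVP in the gas phase. For the ends of the step I read a -27.8 kcal/mol reaction energy in electronic energy between the separate, relaxed molecules of the two sides at PBE0-D3(BJ)/def2-TZVP//B3LYP-D3(BJ)/def2-SVP in the gas phase. Against the starting level, going from B3LYP-D3(BJ)/def2-SVP to PBE0-D3(BJ)/def2-TZVP//B3LYP-D3(BJ)/def2-SVP, in electronic energy in the gas phase, moves the barrier, counted from the separated molecules, by 1.0 kcal/mol: the two values count as about the same.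

One level remains. I arrive at a 24.9 kcal/mol barrier in electronic energy above the separated molecules at M06-2X/6-311+G(d,p)//B3LYP-D3(BJ)/def2-SVP in the gas phase. The step as a whole stands at a -27.1 kcal/mol reaction energy in electronic energy between the separate, relaxed molecules of the two sides at M06-2X/6-311+G(d,p)//B3LYP-D3(BJ)/def2-SVP in the gas phase. One shift remains: going from B3LYP-D3(BJ)/def2-SVP to M06-2X/6-311+G(d,p)//B3LYP-D3(BJ)/def2-SVP, in electronic energy in the gas phase, raises the barrier, counted from the separated molecules, by 4.2 kcal/mol.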